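What sits on the reacting atoms? The 3-cyanophenyl reactant is drawn as `C[N+:9](C)(C)[N-:4][C:2](=[O:3])[c:5]1cccc(C#N)c1`: C2 carries O3, the anionic nitrogen N4 and the ring carbon C5, and N4 is bonded to the cationic nitrogen N9, which bears three methyl groups. The 4-methylphenyl reactant, `Cc1cc[c:5]([C:2](=[O:3])[N-:4][N+:9](C)(C)C)cc1`, has the same bonds at C2 and N4. The one change lies in the ring: a cyano group meta to C5 in one member, a methyl group para to C5 in the other. Neither group stands on a reacting atom. The step as drawn is `C[N+:9](C)(C)[N-:4][C:2](=[O:3])[c:5]1cccc(C#N)c1>>C[N:9](C)C.N#Cc1ccc[c:5]([N:4]=[C:2]=[O:3])c1`. C5-N4 forms, while C5-C2 and N4-N9 break, and trimethylamine departs from an aryl isocyanate.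

What would a group on the ring do to this step? The forecaster reasoned that the migrating ring would supply the electrons and carry positive character at the transition state. It expected ring groups that push density in to lower the barrier and ones that pull density out to raise it. The forecaster judged the para methyl group a mild donor conjugated with the migrating carbon. It reasoned that the meta cyano group would deplete the ring inductively. The forecaster expected the 4-methylphenyl member to have the lower barrier. It expected the cyano effect to be moderate and the methyl effect weak, so the gap between the members should stay limited.

The level is ωB97M-V/def2-TZVP//B3LYP-D3(BJ)/def2-SVP in the gas phase and the energies are given in electronic energy, unless something else is named; a barrier is counted from the minimum at the reactant end of the path. As for the ordering of the two members, the blind forecast that the 4-methylphenyl member would have the lower barrier holds: the barrier in electronic energy above the minimum at the reactant end of the path at ωB97M-V/def2-TZVP//B3LYP-D3(BJ)/def2-SVP in the gas phase for the 3-cyanophenyl member, 41.3 kcal/mol, is higher than that for the 4-methylphenyl member, 37.9 kcal/mol. The blind forecast of 2.0 kcal/mol for the gap by which the 4-methylphenyl member would lie below the other, both barriers taken in electronic energy above the minimum at the reactant end of the path at ωB97M-V/def2-TZVP//B3LYP-D3(BJ)/def2-SVP in the gas phase, came out 1.4 kcal/mol too small, which counts as a hit. In the calculation, the barrier in electronic energy above the minimum at the reactant end of the path at ωB97M-V/def2-TZVP//B3LYP-D3(BJ)/def2-SVP in the gas phase of the 3-cyanophenyl member lies 3.4 kcal/mol above that of the 4-methylphenyl member.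

What has to be known next is the transition state of each member. Bond orders are Wiberg bond orders in the IAO basis and charges are IAO charges, at B3LYP-D3(BJ)/def2-SVP. Where on the path does it stand? The transition state is central in both members. The ring is attached through C5. The bonds to ask about are C5-N4 and C5-C2, then N4-N9. Set against the two bonds at C5, at the transition state of the 3-cyanophenyl member, N4-N9 is further along than C5-N4, and N4-N9 is further along than C5-C2 at the transition state of the 3-cyanophenyl member. Turning to the other ring, N4-N9 is further along than C5-N4 at the transition state of the 4-methylphenyl member, and N4-N9 is further along than C5-C2 at the transition state of the 4-methylphenyl member.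

Do the two members part anywhere in these bonds or in the charges on the reacting atoms? The two members are about the same in the share of its change in bond order that C5-N4 has made, the share of its change in bond order that C5-C2 has made, the share of its change in bond order that N4-N9 has made, the charge on C5, the charge on C2, the charge on N4 and the charge on N9, all at the transition state.

Where does the step end? The reaction energy in electronic energy between the minima at the two ends of the path at ωB97M-V/def2-TZVP//B3LYP-D3(BJ)/def2-SVP in the gas phase for the 4-methylphenyl member, -22.7 kcal/mol, is lower than that for the 3-cyanophenyl member, -20.6 kcal/mol.

A sceptic still asks how far the effect hangs on the method. The 3-cyanophenyl member has a barrier for the 3-cyanophenyl member of 37.7 kcal/mol in electronic energy above the minimum at the reactant end of the path at B3LYP-D3(BJ)/def2-SVP in the gas phase. The 4-methylphenyl member has a barrier for the 4-methylphenyl member of 34.2 kcal/mol in electronic energy above the minimum at the reactant end of the path at B3LYP-D3(BJ)/def2-SVP in the gas phase.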